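Take the reaction as drawn, `CC(=O)[N-:9]/[N+:5](C)=[N:7]/C.C[C:8](CC#N)=[CH2:3]>>CC(=O)[N:9]1[N:5](C)[N:7](C)[CH2:3][C@:8]1(C)CC#N`, and look at what sits on the reacting atoms. N9 carries an acetyl group and the formal negative charge. N5, the middle nitrogen, carries a methyl group and the formal positive charge, and N7 carries a methyl group of its own. On the alkene, C3 is a plain methylene end, while C8 bears a methyl group and a cyanomethyl group. What has to change? Two bonds form: N7-C3 and N9-C8. C3-C8 drops to a single bond and N7-N5 drops to a single bond. The ring in the product has five atoms.

The step drawn here, read from left to right, is a 1,3-dipolar cycloaddition of an azimine to an alkene.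

The saddle point of this step is the exo one, with the methyl group on the alkene as the reference group.

How high should the barrier be? A forecaster saw only these structures and none of the numbers. The forecaster reasoned that the acetyl group should spread the negative charge on N9 and make the dipole less reactive. It judged the alkene unactivated because a methylene would insulate the cyano group. Both points were expected to push the barrier up.

And the energy of the whole step? The forecaster reasoned that two new single bonds would replace the pi bond of the alkene and the delocalization of the dipole. It expected moderately strong nitrogen-carbon bonds. The forecaster thought the ring would pay for three adjacent nitrogens with weak nitrogen-nitrogen single bonds and lone-pair repulsion. Conjugation of the acetyl group with N9 should be partly lost as well. The forecaster concluded that the reaction would be exothermic but not extreme.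

Now to the calculation. What follows is electronic energy at ωB97M-V/def2-TZVP on geometries from B3LYP-D3(BJ)/def2-SVP in the gas phase wherever nothing else is named, with each barrier counted from the separated molecules.

So how high is the climb? You arrive at a 12.6 kcal/mol barrier in electronic energy above the separated molecules at ωB97M-V/def2-TZVP//B3LYP-D3(BJ)/def2-SVP in the gas phase.

On that height, the blind forecast of 19.0 kcal/mol for the barrier in electronic energy above the separated molecules at ωB97M-V/def2-TZVP//B3LYP-D3(BJ)/def2-SVP in the gas phase was 6.4 kcal/mol too high.

What do the other methods say? On the geometries optimised at B3LYP-D3(BJ)/def2-SVP, the saddle point's and those of the minima on both sides, the barrier in electronic energy above the separated molecules in the gas phase comes to 4.2 kcal/mol at B3LYP-D3(BJ)/def2-SVP, 10.4 kcal/mol at M06-2X/6-311+G(d,p), 13.5 kcal/mol at M06-2X/def2-TZVP, 11.1 kcal/mol at ωB97X-D/6-311+G(d,p) and 12.6 kcal/mol at ωB97M-V/def2-TZVP.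

Now read each of them against the starting method. Going from B3LYP-D3(BJ)/def2-SVP to M06-2X/6-311+G(d,p)//B3LYP-D3(BJ)/def2-SVP, in electronic energy in the gas phase, raises the barrier, counted from the separated molecules, by 6.2 kcal/mol.

Next, going from B3LYP-D3(BJ)/def2-SVP to M06-2X/def2-TZVP//B3LYP-D3(BJ)/def2-SVP, in electronic energy in the gas phase, raises the barrier, counted from the separated molecules, by 9.3 kcal/mol.

Then, going from B3LYP-D3(BJ)/def2-SVP to ωB97X-D/6-311+G(d,p)//B3LYP-D3(BJ)/def2-SVP, in electronic energy in the gas phase, raises the barrier, counted from the separated molecules, by 6.8 kcal/mol.

What about the medium? Going from the gas phase to a conductor-like polarizable continuum model of toluene at B3LYP-D3(BJ)/def2-SVP, in electronic energy, raises the barrier, counted from the separated molecules, by 3.1 kcal/mol.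

Next, going from the gas phase to the SMD (solvation model based on density) continuum model of toluene at B3LYP-D3(BJ)/def2-SVP, in electronic energy, raises the barrier, counted from the separated molecules, by 2.1 kcal/mol.

Then, going from the gas phase to a conductor-like polarizable continuum model of acetonitrile at B3LYP-D3(BJ)/def2-SVP, in electronic energy, raises the barrier, counted from the separated molecules, by 5.8 kcal/mol.

Finally, going from the gas phase to the SMD (solvation model based on density) continuum model of acetonitrile at B3LYP-D3(BJ)/def2-SVP, in electronic energy, raises the barrier, counted from the separated molecules, by 5.0 kcal/mol.

Where does the step lead?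

The path has a -38.7 kcal/mol reaction energy in electronic energy between the minima at the two ends of the path at B3LYP-D3(BJ)/def2-SVP in the gas phase.

It also has a -43.3 kcal/mol reaction energy in electronic energy between the minima at the two ends of the path at ωB97M-V/def2-TZVP//B3LYP-D3(BJ)/def2-SVP in the gas phase.

The two sides give a -46.6 kcal/mol reaction energy in electronic energy between the separate, relaxed molecules of the two sides at ωB97M-V/def2-TZVP//B3LYP-D3(BJ)/def2-SVP in the gas phase.

The blind forecast of -28.0 kcal/mol for the reaction energy in electronic energy between the separate, relaxed molecules of the two sides at ωB97M-V/def2-TZVP//B3LYP-D3(BJ)/def2-SVP in the gas phase was 18.6 kcal/mol too high.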